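The forecaster thought of two ends meeting two ends on seeing `CC[N+:5](=[CH2:9])[O-:4].[CH:7]#[CH:2]>>CC[N:5]1[CH2:9][CH:7]=[CH:2][O:4]1`. As drawn, from left to right, this step is a 1,3-dipolar cycloaddition of a nitrone to an alkyne. Partner A is `[CH2:9]=[N+:5]([O-:4])CC`, which bears O4, N5 and C9, and partner B is `[CH:7]#[CH:2]`, which bears C2 and C7.

What must change? Read off the drawing, C9-C7 and O4-C2 are the two new bonds, and N5, C9, C7, C2 and O4 close a ring of five atoms. C9-N5 drops to a single bond, and C7-C2 goes from triple to double in the drawn product.

How high should the climb be? The forecaster reasoned that partner B would bring no electronic bias. It thought that the ethyl group on nitrogen would add none to partner A. It also reasoned that partner A would have to give up some of its delocalization, and that partner B would have to bend away from linearity. These two costs were expected to set the barrier.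

How should the two forming bonds compare at the saddle point? The forecaster reasoned that carbon-carbon overlap would be larger, and mistook the carbon end of partner A for the more nucleophilic terminus, which in a nitrone is the oxygen. It expected C9-C7 to be the shorter bond, with O4-C2 somewhat longer.

What kind of transition state should this give? Both forming bonds were expected to stand distant from their final lengths. The forecaster reasoned that the step would release energy, so it expected an early transition state.

Now the calculation. It locates a saddle point with a single imaginary frequency of 448i cm-1, and along the path the bonds change in one stage.

What does the climb cost? The setting, unless another is named: electronic energy, ωB97M-V/def2-TZVP//B3LYP-D3(BJ)/def2-SVP, the gas phase, with a barrier measured from the complex of the two partners. The step as a whole comes to a reaction energy of -44.2 kcal/mol in electronic energy between the minima at the two ends of the path at ωB97M-V/def2-TZVP//B3LYP-D3(BJ)/def2-SVP in the gas phase. Another count starts with a barrier of 8.6 kcal/mol in electronic energy above the separated molecules at B3LYP-D3(BJ)/def2-SVP in the gas phase. Its parts are these: the 11.4 kcal/mol of electronic energy to distort partner A, the 9.1 kcal/mol of electronic energy to distort partner B and the electronic interaction energy of -11.9 kcal/mol between them add up to the barrier of 8.6 kcal/mol in electronic energy above the separated molecules at B3LYP-D3(BJ)/def2-SVP in the gas phase. Between the two partners, the electronic distortion energy of partner B at B3LYP-D3(BJ)/def2-SVP in the gas phase, 9.1 kcal/mol, is smaller than that of partner A, 11.4 kcal/mol. The figure for the climb from the complex comes out as a barrier of 19.2 kcal/mol in electronic energy above the complex of the two partners at ωB97M-V/def2-TZVP//B3LYP-D3(BJ)/def2-SVP in the gas phase. The blind forecast of 14.0 kcal/mol for the barrier in electronic energy above the complex of the two partners at ωB97M-V/def2-TZVP//B3LYP-D3(BJ)/def2-SVP in the gas phase turned out 5.2 kcal/mol too low.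

How do the frontier orbitals of the free partners line up? Partner A has the HOMO of partner A at -6.1 eV at B3LYP-D3(BJ)/def2-SVP and the LUMO of partner A at -0.7 eV at B3LYP-D3(BJ)/def2-SVP. Partner B has the HOMO of partner B at -8.0 eV at B3LYP-D3(BJ)/def2-SVP and the LUMO of partner B at 1.0 eV at B3LYP-D3(BJ)/def2-SVP. Across the pair, the gap from the HOMO of partner A to the LUMO of partner B at B3LYP-D3(BJ)/def2-SVP, 7.1 eV, and the gap from the HOMO of partner B to the LUMO of partner A at B3LYP-D3(BJ)/def2-SVP, 7.3 eV, are about the same.

Where do the reacting atoms stand at the saddle point? The optimised structure has a C9-C7 distance of 2.17 Å at the transition state. The forecast of 2.22 Å for C9-C7 turned out 0.05 Å too long, which counts as a hit. The second new bond shows an O4-C2 distance of 2.12 Å. The forecast of 2.30 Å for O4-C2 turned out 0.18 Å too long. The finished ring has a C9-C7 distance of 1.51 Å at the product end of the path and an O4-C2 distance of 1.35 Å.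

How far have the bonds come at that point, and what does this make of the transition state? The bond orders are of Wiberg's kind, in the IAO basis and the charges are IAO charges, at B3LYP-D3(BJ)/def2-SVP. The two new bonds carry a bond order of 0.36 for C9-C7 at the transition state and a bond order of 0.32 for O4-C2. Beside them stand a bond order of 1.40 for C9-N5, a bond order of 2.56 for C7-C2 and a bond order of 1.23 for N5-O4. C9-C7 has covered 35% of the way to its product bond order, and O4-C2 has covered 28% of the way to its product bond order. On average the two forming bonds stand at 32% of their change in bond order, with a synchronicity of 0.89 at the transition state. The blind forecast that the transition state would be early holds: this is an early transition state.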